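Let us put the step on the board: `CCOC(=O)/[C:2]([C:9](C)=[O:8])=[C:3](\C)[CH3:1]>>CCOC(=O)/[C:2](=[C:9](\C)[OH:8])[C:3](C)=[CH2:1]`. C2 carries the ethyl ester group and the acetyl group, whose carbonyl carbon is C9 and whose oxygen is O8. C2 is double-bonded to C3, and C3 carries two methyl groups. One of these is C1, and on it sits H1, the hydrogen we are going to follow.

Now we compare the two sides. H1-C1 breaks and H1-O8 forms. In the drawing, C1-C3 rises to a double bond, C2-C9 rises to a double bond, C3-C2 drops to a single bond and C9-O8 drops to a single bond. The step drawn here, read from left to right, is a [1,5] sigmatropic shift of hydrogen from a methyl group, cis to the carbonyl group, to the oxygen of an enone or enal, giving a dienol.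

So we have one saddle point to talk about. How high is it? And which number do we mean by "the barrier" once we change the kind of energy or the level?

We need a starting convention, and here it is: barriers are counted from the reactant at its lowest located minimum; unless something else is named they are given in electronic energy, in the gas phase, at ωB97M-V/def2-TZVP//B3LYP-D3(BJ)/def2-SVP. On that footing, the calculation finds a barrier of 27.0 kcal/mol in electronic energy above the reactant at its lowest located minimum at ωB97M-V/def2-TZVP//B3LYP-D3(BJ)/def2-SVP in the gas phase.

Let us go along the kinds of energy, one at a time. With the zero-point term in, we arrive at a barrier of 24.6 kcal/mol in electronic energy with zero-point energy above the reactant at its lowest located minimum at ωB97M-V/def2-TZVP//B3LYP-D3(BJ)/def2-SVP in the gas phase.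

Enthalpy is next on the board. The enthalpy of activation is the enthalpy of the saddle point minus that of the reactant, which is the electronic energy difference with the zero-point and thermal terms included. Here we write down a barrier of 23.7 kcal/mol in enthalpy above the reactant at its lowest located minimum at ωB97M-V/def2-TZVP//B3LYP-D3(BJ)/def2-SVP in the gas phase.

For the free energy, we start with the harmonic treatment and have a barrier of 26.8 kcal/mol in free energy (harmonic, 1 atm) above the reactant at its lowest located minimum at ωB97M-V/def2-TZVP//B3LYP-D3(BJ)/def2-SVP in the gas phase. The treatment of the low modes is the next choice, and there the climb comes out as a barrier of 25.9 kcal/mol in free energy (low modes after Grimme, 1 atm) above the reactant at its lowest located minimum at ωB97M-V/def2-TZVP//B3LYP-D3(BJ)/def2-SVP in the gas phase.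

The standard state remains. For harmonic modes we now note a barrier of 26.8 kcal/mol in free energy (harmonic, 1 M) above the reactant at its lowest located minimum at ωB97M-V/def2-TZVP//B3LYP-D3(BJ)/def2-SVP in the gas phase. The other treatment of the low modes stands at a barrier of 25.9 kcal/mol in free energy (low modes after Grimme, 1 M) above the reactant at its lowest located minimum at ωB97M-V/def2-TZVP//B3LYP-D3(BJ)/def2-SVP in the gas phase.

Now we keep the structures and change the level instead. With the saddle point and the minima on both sides kept as optimised at B3LYP-D3(BJ)/def2-SVP, the barrier in electronic energy above the reactant at its lowest located minimum in the gas phase comes to 22.4 kcal/mol at B3LYP-D3(BJ)/def2-SVP, 26.8 kcal/mol at M06-2X/6-311+G(d,p), 24.8 kcal/mol at ωB97X-D/def2-SVP and 27.0 kcal/mol at ωB97M-V/def2-TZVP.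

Let us take the shifts one by one. Set against B3LYP-D3(BJ)/def2-SVP, M06-2X/6-311+G(d,p)//B3LYP-D3(BJ)/def2-SVP raises the barrier, counted from the reactant at its lowest located minimum, by 4.4 kcal/mol, both in electronic energy in the gas phase. Set against B3LYP-D3(BJ)/def2-SVP, ωB97X-D/def2-SVP//B3LYP-D3(BJ)/def2-SVP raises the barrier, counted from the reactant at its lowest located minimum, by 2.4 kcal/mol, both in electronic energy in the gas phase.

Where does the step lead, then? The path ends with a reaction energy of 5.1 kcal/mol in electronic energy between the minima at the two ends of the path at ωB97M-V/def2-TZVP//B3LYP-D3(BJ)/def2-SVP in the gas phase. The geometry's own level gives a reaction energy of 5.0 kcal/mol in electronic energy between the minima at the two ends of the path at B3LYP-D3(BJ)/def2-SVP in the gas phase.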